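Look first at what sits next to the reacting atoms in `CS(=O)(=O)[C:6]([CH:9]=[CH2:3])=[CH2:4].FC(F)C[CH:2]=[O:5]>>CS(=O)(=O)[C:6]1=[CH:9][CH2:3][O:5][C@H:2](CC(F)F)[CH2:4]1`. The methanesulfonyl group stands on C6, the inner diene carbon bonded to the methylene end C4. C9 carries a hydrogen and is double-bonded to the other methylene end, C3. In the aldehyde, the carbonyl carbon C2 bears a hydrogen and a chain ending in two fluorines, and O5 is the carbonyl oxygen.

As drawn, from left to right, this step is a hetero-Diels-Alder reaction of a diene with a heterodienophile.

Two bonds form, C4-C2 and C3-O5, and the product has a six-membered ring. C6-C9 rises to a double bond. C4-C6 drops to a single bond, C9-C3 drops to a single bond and C2-O5 drops to a single bond.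

From the structures, the forecaster reasoned that the sulfonyl group would leave the diene electron-poor. It thought the aldehyde would be electron-poor as well. The forecaster concluded that neither partner would be a strong donor and that a polarized transition state could give little help. The fluorines should trim the barrier a little. Even so, the forecaster expected a demanding step, with a barrier well above that of an all-carbon case. For the energy of the step, the forecaster reasoned that two pi bonds would give way to two new sigma bonds. It expected the diene's conjugation to be lost, apart from the link between the sulfonyl group and the remaining alkene. The step should run downhill, though less so than with an all-carbon partner.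

How high is the climb? Unless something else is named, an energy here is an electronic energy at ωB97M-V/def2-TZVP on geometries from B3LYP-D3(BJ)/def2-SVP in the gas phase and a barrier is counted from the separated molecules. On that footing the calculation finds a 22.2 kcal/mol barrier in electronic energy above the separated molecules at ωB97M-V/def2-TZVP//B3LYP-D3(BJ)/def2-SVP in the gas phase. The blind forecast of 27.0 kcal/mol for the barrier in electronic energy above the separated molecules at ωB97M-V/def2-TZVP//B3LYP-D3(BJ)/def2-SVP in the gas phase came out 4.8 kcal/mol too high.

The same saddle point can carry other numbers. The next kind of energy brings a 24.4 kcal/mol barrier in electronic energy with zero-point energy above the separated molecules at ωB97M-V/def2-TZVP//B3LYP-D3(BJ)/def2-SVP in the gas phase. After that stands a 23.4 kcal/mol barrier in enthalpy above the separated molecules at ωB97M-V/def2-TZVP//B3LYP-D3(BJ)/def2-SVP in the gas phase. The quantity a rate depends on is the gap between the transition state and the starting point once a temperature and the entropy term are brought in. The first such figure is a 38.0 kcal/mol barrier in free energy (harmonic, 1 atm) above the separated molecules at ωB97M-V/def2-TZVP//B3LYP-D3(BJ)/def2-SVP in the gas phase. A different treatment of the low modes brings a 38.9 kcal/mol barrier in free energy (low modes after Grimme, 1 atm) above the separated molecules at ωB97M-V/def2-TZVP//B3LYP-D3(BJ)/def2-SVP in the gas phase. A change of standard state leaves a 36.1 kcal/mol barrier in free energy (harmonic, 1 M) above the separated molecules at ωB97M-V/def2-TZVP//B3LYP-D3(BJ)/def2-SVP in the gas phase. The low-mode treatment on that same standard state comes to a 37.0 kcal/mol barrier in free energy (low modes after Grimme, 1 M) above the separated molecules at ωB97M-V/def2-TZVP//B3LYP-D3(BJ)/def2-SVP in the gas phase.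

So far every count has begun at the separated molecules. The two partners also meet in a complex at the reactant end of the path, and from there the calculation has a 28.0 kcal/mol barrier in electronic energy above the complex of the two partners at ωB97M-V/def2-TZVP//B3LYP-D3(BJ)/def2-SVP in the gas phase. The same starting point applied to the last free energy brings a 32.0 kcal/mol barrier in free energy (low modes after Grimme, 1 M) above the complex of the two partners at ωB97M-V/def2-TZVP//B3LYP-D3(BJ)/def2-SVP in the gas phase.

Now to where the step leads. The path shows a reaction energy that comes to -25.4 kcal/mol in electronic energy between the minima at the two ends of the path at ωB97M-V/def2-TZVP//B3LYP-D3(BJ)/def2-SVP in the gas phase. The geometry method reports a reaction energy that comes to -21.8 kcal/mol in electronic energy between the minima at the two ends of the path at B3LYP-D3(BJ)/def2-SVP in the gas phase. The isolated species show a reaction energy that comes to -33.9 kcal/mol in electronic energy between the separate, relaxed molecules of the two sides at ωB97M-V/def2-TZVP//B3LYP-D3(BJ)/def2-SVP in the gas phase. The blind forecast of -19.0 kcal/mol for the reaction energy in electronic energy between the separate, relaxed molecules of the two sides at ωB97M-V/def2-TZVP//B3LYP-D3(BJ)/def2-SVP in the gas phase came out 14.9 kcal/mol too high.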